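How high is the barrier of this step, `CC[C@:8]1(c2ccccc2F)[CH2:4][C:9](=O)[O:3]1>>CC[C:8](c1ccccc1F)=[O:3].O=[C:9]=[CH2:4]`?

Let us start with the left side, `CC[C@:8]1(c2ccccc2F)[CH2:4][C:9](=O)[O:3]1`, and go round its ring atom by atom. C8 carries four different groups: an ethyl group, a phenyl ring with a fluorine next to the point of attachment, the ring oxygen O3 and the ring methylene C4. C4 is a plain methylene with two hydrogens, bonded to C8 and to C9. C9 is a carbonyl carbon: it bears a doubly bonded oxygen and is joined by a single bond to O3. O3 links C9 back to C8. So the ring runs C8, C4, C9, O3 and closes on four atoms, which makes the molecule a cyclic ester, a beta-lactone.

Now the right side. In `CC[C:8](c1ccccc1F)=[O:3]`, C8 still holds its ethyl group and its fluorinated phenyl ring, and O3 stands on it as a carbonyl oxygen, so this fragment is a ketone. In `O=[C:9]=[CH2:4]` we have ketene, built from C4 and C9, with the original carbonyl oxygen still on C9.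

Set the two sides next to each other and the bookkeeping is plain. The ring comes apart along two opposite edges: C4-C8 breaks and O3-C9 breaks. The two remaining edges stay bonded: C8-O3 rises to a double bond, and C4-C9 rises to a double bond. The ester group is undone, and O3 stays on C8 alone. One molecule becomes two, and the ethyl group and the fluorinated ring take part in none of the changing bonds. The height of the barrier lies beyond the drawing, and for that we turn to the calculation.

Energies are electronic, at B3LYP-D3(BJ)/def2-SVP; the barrier is counted from the minimum at the reactant end of the path; each number in a solvent rests on single points at the gas-phase geometries and is set against the gas phase; 0.5 kcal/mol or less counts as about the same. For this cleavage of the ring the calculation gives a barrier of 48.5 kcal/mol in the gas phase. The conductor-like model lowers the barrier by 0.2 kcal/mol in acetonitrile and leaves it unchanged to the tenth of a kcal/mol in toluene: both count as about the same as in the gas phase. SMD raises the barrier by 0.5 kcal/mol in acetonitrile and raises it by 0.6 kcal/mol in toluene: the first counts as about the same as in the gas phase. For acetonitrile SMD leaves the barrier 0.7 kcal/mol above the conductor-like model's, the larger of the two gaps between the models. By charge is meant the IAO charge. The labelled atoms are the ring atoms of the lactone as drawn, C8, C4, C9 and O3: C4-C8 and O3-C9 break, while C8-O3 and C4-C9 each rise to a double bond. Signs aside, the labelled atoms bear 0.17 e more charge at the transition state than at the reactant end of the path. In every 100 steps computed alike whose labelled atoms bear over 0.10 e more charge, signs aside, at the transition state, acetonitrile in the conductor-like model lowers the barrier in 64, raises it in 15 and leaves it about the same in 21: this step belongs to the 21 with about the same barrier; in SMD acetonitrile leaves this step's barrier about the same.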